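Here is the problem on the board: `C[CH:9](CC(O)O)[CH:4](O)[OH:5]>>O[CH:4]=[O:5].C[CH2:9]CC(O)O`. In it a gem-diol carbon is cut out of the chain as formic acid while its hydroxyl hydrogen ends up on the carbon it leaves. We put down the convention as a sentence of its own: what follows is electronic energy at B3LYP-D3/TZVP in the gas phase wherever nothing else is named, with each barrier counted from the reactant as the data set optimised it on its own. The energies are the RGD1 data set's own, at B3LYP-D3/TZVP; the set assigned the saddle point to this reaction with a trained classifier and reports no path followed from it at a DFT level; bond orders and charges are ours, at B3LYP-D3(BJ)/def2-SVP on the data set's geometries. We want the barrier, and we want the three distances C9-H5, O5-H5 and C4-C9 at the transition state.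

Let us read the structures. In the reactant `C[CH:9](CC(O)O)[CH:4](O)[OH:5]`, C9 is a carbon bearing a methyl group, a methylene arm and C4. C4 carries two hydroxyl groups, and one of them is O5 with H5 on it. On the product side we see `[O:5]=[CH:4]O` and `C[CH2:9]CC(O)O`. Setting the pictures side by side, C4-C9 breaks, O5-H5 breaks, and C9-H5 forms. C4-O5 rises to a double bond. The four atoms H5, O5, C4 and C9 are neighbours in a chain, so the reacting atoms make a ring of four at the saddle point.

What does that ring look like in numbers? The calculation gives 1.47 Å for C9-H5 and 1.24 Å for O5-H5 and 2.13 Å for C4-C9 at the transition state.

How far has each of the three bonds come in that one picture? We need a yardstick, and we name it once: the charges are IAO charges and the bond orders are of Wiberg's kind, in the IAO basis, at B3LYP-D3(BJ)/def2-SVP on the data set's geometries. On the bond to carbon that forms, C9-H5 has made 29% of its change in bond order at the transition state. On the two that break, O5-H5 has made 60% of its change in bond order, and C4-C9 has made 61% of its change in bond order. Comparing the new bond with each of them: at the transition state, O5-H5 is further along than C9-H5, and C4-C9 is further along than C9-H5 at the transition state. Where does that place the saddle point between the two sides? By the calculation, the three forming and breaking bonds have made 50% of their change in bond order on average at the transition state, and the saddle point is central.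

With bond breaking and bond making unequal, where does the charge sit? The calculation finds -0.31 e on C9 at the transition state and 0.34 e on H5.

Now, how high is the climb through this ring of four? The calculation gives a barrier in electronic energy at B3LYP-D3/TZVP in the gas phase (above the reactant as the data set optimised it on its own) that comes to 80.6 kcal/mol. What does the balance between the two sides look like? It gives a reaction energy in electronic energy at B3LYP-D3/TZVP in the gas phase (between the molecules of the two sides, each as the data set optimised it on its own) that comes to 9.0 kcal/mol. And for the way back, formic acid adding to the chain, we find a reverse barrier of 71.6 kcal/mol in electronic energy at B3LYP-D3/TZVP in the gas phase (above the separate products, each as the data set optimised it on its own).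

The answer: a barrier of 80.6 kcal/mol in electronic energy at B3LYP-D3/TZVP in the gas phase (above the reactant as the data set optimised it on its own); C9-H5 at 1.47 Å and O5-H5 at 1.24 Å and C4-C9 at 2.13 Å at the transition state.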